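In `C[S@@:4](=O)[O:3][CH2:7][C:5](c1cccc(F)c1)=[CH2:2]>>C[S@:4](=O)([CH2:2][C:5](c1cccc(F)c1)=[CH2:7])=[O:3]`, you have to make the bond C2-S4 and break the bond C7-O3. The step drawn here, read from left to right, is a [2,3] rearrangement of an allyl sulfinate to an allyl sulfone. What is the molecule on the left? It is the sulfinate: S4 carries a methyl group, a doubly bonded oxygen and O3, and O3 is joined by a single bond to the methylene carbon C7. C7 stands on C5, which bears a phenyl ring with a fluorine meta to C5 and is doubly bonded to the terminal methylene carbon C2. And on the right? The sulfone has S4 bearing the methyl group, two doubly bonded oxygens and C2. What sits at C2 in that product? It is a methylene carbon between S4 and C5. Which other bonds change as drawn? C2-C5 drops to a single bond, C5-C7 rises to a double bond, and O3-S4 rises to a double bond. C7 is the terminal methylene carbon of the product. At the saddle point the reacting atoms form a ring of five atoms. Barriers are told in electronic energy, at B3LYP-D3(BJ)/def2-SVP; each barrier stands above the reactant at its lowest located minimum; the geometries are those optimised in the gas phase, and a solvent model enters by single-point energies on them. This step has a barrier of 36.2 kcal/mol in the gas phase and one of 33.9 kcal/mol in a conductor-like polarizable continuum model of toluene: a change of -2.3 kcal/mol. Looking at all 96 counted steps of this class, this change of medium moves the barrier by -1.7 kcal/mol in the median; -2.4 kcal/mol to -1.4 kcal/mol covers eight of ten steps; this step belongs to those counted and lies within that span. As for a further step of this class, the estimate of the barrier in the conductor-like model of toluene is the value in the gas phase less 1.7 kcal/mol, the margin being 0.7 kcal/mol, the farthest that the span runs from its median; the margin tells how well the one medium's barrier can stand in for the other's, nothing on the continuum model's accuracy. Carried out on this step, the rule gives 36.2 kcal/mol less 1.7 kcal/mol, that is 34.5 kcal/mol; computed in the conductor-like model of toluene, the barrier is 33.9 kcal/mol; the two lie 0.6 kcal/mol apart, inside the margin; the barrier in the gas phase, left as it is, lies 2.3 kcal/mol from the value computed in the conductor-like model of toluene.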